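`COC[C@@H:1](O)[CH2:5][OH:9]`

C1 carries a hydroxyl group, a methoxymethyl group and the hydrogen H1. Next to it stands C5, a methylene carbon that carries the hydroxyl oxygen O9. The step as drawn is `COC[C@@H:1](O)[CH2:5][OH:9]>>COC[C:1](O)([OH:9])[CH3:5]`. H1 moves from C1 to C5, and O9 moves from C5 to C1. So C1-H1 breaks, C5-O9 breaks, C5-H1 forms and C1-O9 forms. C5 ends as a methyl group, and C1 ends with two hydroxyl groups beside its methoxymethyl group. At the transition state the reacting atoms form a ring of four atoms.

From these structures one would expect a single stage, with one transition state and no intermediate along the way. The forecaster reasoned that the double migration would be costly, since both groups would be partly detached at the same time. The hydroxyl on C1 should help a little, yet the exchange should still demand a great deal of energy. Hydrogen should bridge the two carbons easily, and the lone pairs of the hydroxyl on C1 should soften its departure. The carbon-oxygen bond at C5 was thought to be strong and slow to break. C1-H1 should therefore change first, and O9 should swing over to C1 somewhat later. The forecaster judged the exchange to be nearly thermoneutral, so the transition state should sit near the middle of the path.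

How many stages does the path have? The blind forecast that the path would run in one stage holds: the path has a single stage.

What happens to the two bonds that break? Unless something else is named, an energy here is an electronic energy at B3LYP-D3(BJ)/def2-SVP in the gas phase, and a barrier is counted from the minimum at the reactant end of the path. Bond orders are Wiberg bond orders in the IAO basis. Watch C1-H1 and C5-O9 here: at 24% of the stretch of the path in which the bonds change the electronic energy at B3LYP-D3(BJ)/def2-SVP in the gas phase is 90.2 kcal/mol above the minimum at the reactant end of the path, with C5-H1 at 1.59 Å (bond order 0.24), C1-O9 at 2.33 Å (0.09), C1-H1 at 1.56 Å (0.47), C5-O9 at 1.92 Å (0.53).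

Where does the transition state lie? The transition state lies at 32% of the stretch of the path in which the bonds change. The blind forecast that the transition state would be central holds: judged by how far the bond changes have come at the transition state, 50% on average (under 40% early, over 60% late), the transition state is central; the per cent of the stretch says where it lies on the way, which is another measure.

How high is the transition state? The calculation gives a 96.5 kcal/mol barrier in electronic energy above the minimum at the reactant end of the path at ωB97M-V/def2-TZVP//B3LYP-D3(BJ)/def2-SVP in the gas phase. Beside it stands a 96.1 kcal/mol barrier in electronic energy above the minimum at the reactant end of the path at B3LYP-D3(BJ)/def2-SVP in the gas phase. The blind forecast of 78.0 kcal/mol for the barrier in electronic energy above the minimum at the reactant end of the path at B3LYP-D3(BJ)/def2-SVP in the gas phase was 18.1 kcal/mol too low.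

Do the two bonds at C1 change together or one after the other? C1-H1 is half changed at 24% of the stretch of the path in which the bonds change, and C1-O9 is half changed at 54% of that stretch. The blind forecast that C1-H1 would change before C1-O9 along the path holds: along the path C1-H1 changes before C1-O9. For the two bonds to O9, along the path C1-O9 lags behind C5-O9.

What has become of the new bonds, C5-H1 and C1-O9, at the close of the stretch? Both stand out clearly in this structure: at 99% of the stretch of the path in which the bonds change the electronic energy at B3LYP-D3(BJ)/def2-SVP in the gas phase is 22.9 kcal/mol above the minimum at the reactant end of the path, with C5-H1 at 1.10 Å (bond order 0.95), C1-O9 at 1.77 Å (0.75), C1-H1 at 2.18 Å (0.00), C5-O9 at 2.32 Å (0.02). At 99% of that stretch the path is not yet at its end: the energy there lies 32.1 kcal/mol above the minimum at the product end of the path. The whole step has a -9.2 kcal/mol reaction energy in electronic energy between the minima at the two ends of the path at B3LYP-D3(BJ)/def2-SVP in the gas phase. At this level the step is more downhill than the nearly thermoneutral exchange that the forecaster expected.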